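I start with what is drawn. The reactant is `CCC/[C:8]([CH3:5])=[N:7]\[OH2+:4]`. C8 carries a propyl chain and the methyl carbon C5. C8 is doubly bonded to N7, and N7 carries O4, an oxygen with two hydrogens and the formal positive charge. The products are `CCC[C:8]#[N+:7][CH3:5]` and `[OH2:4]`. I list the changes. N7-O4 breaks. C5-C8 breaks. C5-N7 forms. The methyl group moves from carbon to nitrogen, and O4 leaves as a neutral molecule.

Before any number, the view from the structures alone. The forecaster reasoned that the departing oxygen unit should be a very good leaving group. It reasoned that the methyl electrons would feed the nitrogen as the oxygen departs. The forecaster judged methyl to be a poorer migrating group than an aryl or a branched alkyl, since it could not stabilise positive charge well while bridging. The forecaster thought that the propyl chain would help the developing cationic carbon. A middling climb was expected from this balance. For the reaction energy, the forecaster argued that releasing the neutral molecule from a cation would cost some binding, but it thought that the new multiple bond between C8 and N7 would outweigh that cost. The separated products were expected to lie somewhat below the reactant.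

Now I need a convention: energies are given in electronic energy at ωB97M-V/def2-TZVP//B3LYP-D3(BJ)/def2-SVP in the gas phase, unless something else is named, and a barrier is counted from the reactant at its lowest located minimum. For this saddle point I get a barrier in electronic energy above the reactant at its lowest located minimum at ωB97M-V/def2-TZVP//B3LYP-D3(BJ)/def2-SVP in the gas phase that comes to 4.9 kcal/mol. On the height of the climb, the blind forecast of 18.0 kcal/mol for the barrier in electronic energy above the reactant at its lowest located minimum at ωB97M-V/def2-TZVP//B3LYP-D3(BJ)/def2-SVP in the gas phase was 13.1 kcal/mol too high. The two sides are linked by a -35.1 kcal/mol reaction energy in electronic energy between the separate, relaxed molecules of the two sides at ωB97M-V/def2-TZVP//B3LYP-D3(BJ)/def2-SVP in the gas phase. The blind forecast of -6.0 kcal/mol for the reaction energy in electronic energy between the separate, relaxed molecules of the two sides at ωB97M-V/def2-TZVP//B3LYP-D3(BJ)/def2-SVP in the gas phase was 29.1 kcal/mol too high.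

I walk through the kinds of energy. Zero-point energy is the vibrational energy that a molecule keeps even in its lowest vibrational state. Adding it yields a barrier in electronic energy with zero-point energy above the reactant at its lowest located minimum at ωB97M-V/def2-TZVP//B3LYP-D3(BJ)/def2-SVP in the gas phase that comes to 0.9 kcal/mol. Next comes a barrier in enthalpy above the reactant at its lowest located minimum at ωB97M-V/def2-TZVP//B3LYP-D3(BJ)/def2-SVP in the gas phase that comes to 2.3 kcal/mol. Then I reach a barrier in free energy (harmonic, 1 atm) above the reactant at its lowest located minimum at ωB97M-V/def2-TZVP//B3LYP-D3(BJ)/def2-SVP in the gas phase that comes to -2.0 kcal/mol. Treating the low modes differently leaves a barrier in free energy (low modes after Grimme, 1 atm) above the reactant at its lowest located minimum at ωB97M-V/def2-TZVP//B3LYP-D3(BJ)/def2-SVP in the gas phase that comes to -1.1 kcal/mol. Changing the standard state, I find a barrier in free energy (harmonic, 1 M) above the reactant at its lowest located minimum at ωB97M-V/def2-TZVP//B3LYP-D3(BJ)/def2-SVP in the gas phase that comes to -2.0 kcal/mol.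

Now the level, same geometries: keeping the structures of the saddle point and of the minima on both sides as B3LYP-D3(BJ)/def2-SVP gave them, the barrier in electronic energy above the reactant at its lowest located minimum in the gas phase is 12.4 kcal/mol at B3LYP-D3(BJ)/def2-SVP, 7.8 kcal/mol at M06-2X/6-31G(d), 2.3 kcal/mol at M06-2X/def2-TZVP and 4.9 kcal/mol at ωB97M-V/def2-TZVP. Against the geometry's own level, going from B3LYP-D3(BJ)/def2-SVP to M06-2X/6-31G(d)//B3LYP-D3(BJ)/def2-SVP, in electronic energy in the gas phase, lowers the barrier, counted from the reactant at its lowest located minimum, by 4.7 kcal/mol. Likewise, going from B3LYP-D3(BJ)/def2-SVP to M06-2X/def2-TZVP//B3LYP-D3(BJ)/def2-SVP, in electronic energy in the gas phase, lowers the barrier, counted from the reactant at its lowest located minimum, by 10.2 kcal/mol.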